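`COC(=O)[C:8](F)=[CH2:1].FC(F)(F)[C:3](=[O:9])[O:10][OH:4]`

Look at the alkene before anything else. C8 carries a fluorine atom and a methyl ester group, with the ester's carbonyl carbon bonded straight to C8. C1, at the other end of the double bond, is a plain methylene end with two hydrogens. All the substituents on this alkene sit on one carbon. On the oxidant side, the chain runs H4, O4, O10, C3. C3 is a carbonyl carbon, doubly bonded to O9, and it carries a trifluoromethyl group. The reaction as drawn is `COC(=O)[C:8](F)=[CH2:1].FC(F)(F)[C:3](=[O:9])[O:10][OH:4]>>COC(=O)[C@@:8]1(F)[CH2:1][O:4]1.FC(F)(F)[C:3]([OH:9])=[O:10]`. The step drawn here, read from left to right, is an epoxidation of an alkene by a peracid (the Prilezhaev reaction).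

Now the players by name. The alkene, `C=C(F)C(=O)OC`, is methyl acrylate with a fluorine on the carbon that holds the ester. The oxidant, `O=C(OO)C(F)(F)F`, is the peracid of trifluoroacetic acid, and the by-product, `O=C(O)C(F)(F)F`, is trifluoroacetic acid itself. The other product, `COC(=O)[C@@]1(F)CO1`, is the epoxide of the alkene.

Follow the outer peroxide oxygen, because everything turns on it. O4 is the atom handed over: it starts out bonded to H4 and O10 and ends up bonded to C1 and C8. C1-O4 forms and C8-O4 forms, and C1-C8 drops to a single bond. On the peracid side, O4-O10 breaks and O4-H4 breaks. H4 goes to the carbonyl oxygen of the same molecule, so H4-O9 forms. Inside the acid, the two carbon-oxygen bonds at C3 trade roles: O10-C3 rises to a double bond, and C3-O9 drops to a single bond.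

Counting over the whole change, three bonds form, two break and three others change order, all drawn as one step. The new epoxide ring has three atoms, two carbons and one oxygen. In the epoxide, C8 keeps its fluorine and its ester group and is also bonded to O4 and C1, which makes four different groups on that carbon, and the product is drawn as a single mirror form. C1 keeps its two hydrogens.

Counted from the complex of the two partners, the energies are electronic, at B3LYP-D3(BJ)/def2-SVP in the gas phase; how far a bond has come is measured by the share made of its change in Wiberg bond order from end to end of the path. 16.9 kcal/mol is the barrier, -60.5 kcal/mol the reaction energy. The saddle point in numbers: C1-O4 1.99 Å (bond order 0.36), C8-O4 2.19 Å (bond order 0.21), H4-O9 1.72 Å (bond order 0.11), O4-H4 1.00 Å (bond order 0.74) and O4-O10 1.83 Å (bond order 0.51). The 120 steps of its class, computed alike, have a median of 28% for how far the several forming and breaking bonds have come at the saddle point, and eight of ten lie between 23% and 32%; here it is 25% on the mean: this step lies inside that span. Halved at the median of their reaction energies, -52.6 kcal/mol, these steps show a median of 27% at the saddle points of the more downhill half and of 29% in the other half: in this class the bonds have come less far at the saddle points of the more downhill steps; this step is of the more downhill half. Its class beside two others computed alike, in the order of their median reaction energies; each gives that median and the median of how far the bonds have come at the saddle points: this step's class, 120 steps: -52.6 kcal/mol, 28%; a transfer of two hydrogens from formic acid to an imine, drawn as one step, 37 steps: -17.3 kcal/mol, 50%; a loss of carbon monoxide from a pyrrole-2,3-dione to an imidoylketene, 49 steps: +39.7 kcal/mol, 75%. At the more reliable ωB97M-V/def2-TZVP the median reaction energy for the loss of carbon monoxide from a pyrrole-2,3-dione to an imidoylketene would be about +31 kcal/mol in place of +39.7 kcal/mol.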